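How do I work out what happens when these two small molecules meet, and how hard the step is?

Start with the drawing, which already tells you a good deal: `CC(C)(O)[CH:8]=O.O[CH:9]=[CH2:2]>>CC(C)(O)[C:8](=O)[CH:9](O)[CH3:2]`. In `CC(C)(O)[CH:8]=O`, C8 is the carbonyl carbon. It carries its oxygen and H8, and its other neighbour is a carbon with two methyl groups and a hydroxyl group. In `[CH2:2]=[CH:9]O`, C9 carries a hydroxyl group and is double-bonded to C2, a methylene end. Now look at the right-hand side, `[CH3:2][CH:9](O)[C:8](=O)C(C)(C)O`. C8 is still a carbonyl carbon, but H8 has gone from it and C9 is now its neighbour. C9 keeps its hydroxyl group, and C2 has become a methyl group that holds the former H8. So C2-H8 and C9-C8 form, C8-H8 breaks, and C9-C2 drops to a single bond. The transition state has the reacting atoms in a ring of four atoms: C8, H8, C2 and C9.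

Here is what a forecaster reasoned from the structures alone. The forecaster reasoned that no intermediate would be possible here. The forecaster argued that four orbitals could not all overlap well at once in such a ring. It thought that the polarity would help little. It reasoned that C2 would have to take the hydrogen as if it were a hydride, and that C9 would have to attack C8 although it would normally be the electron-poorer end. The forecaster concluded that these two handicaps would make the barrier hard to cross. It expected the light hydrogen to move ahead. It reasoned that H8 would be largely transferred while the C9-C8 distance was still long, and that the carbon-carbon bond would close afterwards. The forecaster judged that breaking and forming would both have come a good way at the saddle, and that this would make the transition state central. It thought that the unevenness would be too mild to produce a plateau, and it concluded that the path would run in one stage.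

Now to the calculation, and a word on conventions. Unless something else is named, an energy here is an electronic energy at B3LYP-D3(BJ)/def2-SVP in the gas phase, and a barrier is counted from the complex of the two partners. For the bonds, the bond orders are of Wiberg's kind, in the IAO basis.

Follow the path from the reactant end. Keep your eye on three bonds: the two new ones and the carbon-hydrogen bond that breaks. 2% into the stretch of the path in which the bonds change, the electronic energy at B3LYP-D3(BJ)/def2-SVP in the gas phase stands at 26.5 kcal/mol above the complex of the two partners; C2-H8 is 2.21 Å long (bond order 0.01), C9-C8 is 2.28 Å long (0.13), C8-H8 is 1.12 Å long (0.89).

Where does the transition state lie? The transition state lies at 61% of the stretch of the path in which the bonds change. And how high is it? The climb to it comes out as a barrier in electronic energy above the complex of the two partners at B3LYP-D3(BJ)/def2-SVP in the gas phase that comes to 58.0 kcal/mol. Beside it stands a barrier in electronic energy above the complex of the two partners at ωB97M-V/def2-TZVP//B3LYP-D3(BJ)/def2-SVP in the gas phase that comes to 55.2 kcal/mol. On the height, the blind forecast of 48.0 kcal/mol for the barrier in electronic energy above the complex of the two partners at B3LYP-D3(BJ)/def2-SVP in the gas phase came out 10.0 kcal/mol too low.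

Next, ask how the saddle sits between the two ends of the path. The blind forecast that the transition state would be central holds: judged by how far the bond changes have come, the transition state is central. Then compare the bonds with one another at that same point. At the transition state, C9-C8 is further along than C2-H8. At the transition state, C8-H8 is less advanced than C9-C8.

Do the bonds change together or one after the other? Take the three bonds one at a time and mark where each stands along the stretch. C9-C8 is half changed at 48% of the stretch of the path in which the bonds change. C2-H8 is half changed at 70% of that stretch. C8-H8 is half changed at 68% of that stretch. Regarding the sequence of the two new bonds, the blind forecast that C2-H8 would change before C9-C8 along the path does not hold: along the path C9-C8 changes before C2-H8. Along the path C8-H8 lags behind C9-C8. For the shape of the whole path, the blind forecast that the path would run in one stage holds: along the path the bonds change in one stage.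

Beyond the saddle, the atom to watch is H8, with its distances to C8 and C2. 74% into the stretch of the path in which the bonds change, the electronic energy at B3LYP-D3(BJ)/def2-SVP in the gas phase stands at 48.8 kcal/mol above the complex of the two partners; C2-H8 is 1.34 Å long (bond order 0.58), C9-C8 is 1.64 Å long (0.81), C8-H8 is 1.40 Å long (0.32). The point at 74% of that stretch is not the path's end: its energy stands 62.5 kcal/mol above the minimum at the product end of the path. The step has a -13.7 kcal/mol reaction energy in electronic energy between the minima at the two ends of the path at B3LYP-D3(BJ)/def2-SVP in the gas phase.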